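`C[C:9]1=[CH:5][C:7](=O)[C@@:4]1(C)C1OCCO1`

Methyl groups sit on two of the reacting atoms, C9 and C4, in the reaction as drawn: `C[C:9]1=[CH:5][C:7](=O)[C@@:4]1(C)C1OCCO1>>C/[C:9]([CH:5]=[C:7]=O)=[C:4](/C)C1OCCO1`. The step drawn here, read from left to right, is an electrocyclic ring opening of a cyclobutenone to a vinylketene.

The reactant has a four-membered carbocycle made up of C9, C5, C7 and C4. C9 and C5 share the ring's carbon-carbon double bond, with the methyl group on C9 and a single hydrogen on C5. C7 is the carbonyl carbon, bonded to C5 and C4 in the ring and carrying its oxygen by a double bond. C4 is a saturated stereocentre with no hydrogen: its four neighbours are C7, C9, a methyl group and the carbon of a cyclic acetal. That acetal is a five-membered ring of three carbons and two oxygens. Its acetal carbon bears both oxygens and one hydrogen, and it stands next to C4, outside the four-membered ring. Both oxygens of the acetal sit two bonds from C4, and neither is bonded to a reacting atom.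

As drawn, one bond breaks, and no bond forms between atoms that were unbonded in the reactant. C7-C4 breaks, and the four-membered ring opens there. C7-C5 rises to a double bond, and C7 then stands between C5 and its oxygen with a double bond to each: this is the ketene unit of the product. C9-C4 rises to a double bond. C5-C9 drops to a single bond, and it is the link between the alkene and the ketene unit in the product. C4 has three neighbours in the product, namely C9, its methyl group and the acetal carbon, and the stereocentre of the reactant is gone. C9 holds its methyl group and has C5 and C4 as neighbours. C5 keeps its hydrogen. The acetal ring and the two methyl groups are the same in both structures as drawn, and reactant and product are isomers.

Energies are electronic, at B3LYP-D3(BJ)/def2-SVP in the gas phase, counted from the minimum at the reactant end of the path; how far a bond has come means the share made of its change in Wiberg bond order between the path's two ends. 29.5 kcal/mol up to the saddle point, +6.0 kcal/mol from end to end of the path. At the saddle point C7-C4 measures 2.16 Å (bond order 0.37). There the breaking bond has come 62% of its way; in its class, 632 steps computed alike, the median is 59% and eight of ten lie between 56% and 63%: this step lies at the upper edge of that span, within a point of its end. These steps split at their median reaction energy, -1.5 kcal/mol: the half with the lower reaction energies has its saddle points at a median of 58%, the other half at 60%: in this class the bonds have come less far at the saddle points of the steps with the lower reaction energies; this step is of the half with the higher reaction energies. From class to class: of the 87 classes computed alike, the third whose median reaction energies are the most downhill (-107.9 kcal/mol to -31.5 kcal/mol) has its classes' saddle points at a median of 27%, the middle third 39%, the third at the uphill end (-9.5 kcal/mol to +39.7 kcal/mol) 51%; this step's class, at -1.5 kcal/mol, is of the last third; for related steps textbooks know this direction, the more downhill the earlier the saddle point, as the Hammond postulate. Eight of ten or more of the steps of this step's class keep within 4 points of its median; allow for as much on a next step of the class; less far the lower that next step's reaction energy.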